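A: Bonds to make and break, reading `CCO/[C:4](=[CH:1]/[CH-:2][N+:10]#[C:6]C)[CH3:3]>>CCO[C:4](/[CH:1]=[CH:2]\[N:10]=[CH:6]\C)=[CH2:3]`: H3-C6 forms and H3-C3 breaks.
B: Where do those two bonds sit in the drawing?
A: C3 is the methyl carbon on C4, and C4 also carries the ethoxy group. C6 is the nitrile carbon, bonded to N10 and carrying its own methyl group. The hydrogen travels from one end of the chain to the other. The ethoxy group stays on C4, the methyl group stays on C6, and C1 and C2 each keep their single hydrogen.
B: What else has to change in the drawing?
A: C3-C4 rises to a double bond, C1-C2 rises to a double bond, C4-C1 drops to a single bond, and C6-N10 drops from a triple to a double bond. The formal charges on N10 and C2 are gone in the product.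
A: As drawn, from left to right, this step is a [1,6] shift of hydrogen from a methyl group, cis to the dipole on the far carbon of the vinyl group, to the nitrile carbon of a C-vinyl nitrile ylide, giving a 2-azatriene.
B: Then one saddle point stands between the two minima. How high is it? Does it keep one value across the kinds of energy? Does it keep one value across levels of theory? And does the product end sit beneath the reactant end?
A: Let me fix the terms: what follows is electronic energy at ωB97M-V/def2-TZVP on geometries from B3LYP-D3(BJ)/def2-SVP in the gas phase, with each barrier counted from the minimum at the reactant end of the path, wherever nothing else is named. The saddle point carries a 13.8 kcal/mol barrier at ωB97M-V/def2-TZVP//B3LYP-D3(BJ)/def2-SVP in the gas phase, in electronic energy, above the minimum at the reactant end of the path.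
B: Take the kinds of energy in turn. What comes first?
A: First comes an 11.4 kcal/mol barrier at ωB97M-V/def2-TZVP//B3LYP-D3(BJ)/def2-SVP in the gas phase, in electronic energy with zero-point energy, above the minimum at the reactant end of the path.
B: And the next one?
A: Here the step has a 10.5 kcal/mol barrier at ωB97M-V/def2-TZVP//B3LYP-D3(BJ)/def2-SVP in the gas phase, in enthalpy, above the minimum at the reactant end of the path.
B: And free energy?
A: Free energy places the saddle point at a 13.0 kcal/mol barrier at ωB97M-V/def2-TZVP//B3LYP-D3(BJ)/def2-SVP in the gas phase, in free energy (harmonic, 1 atm), above the minimum at the reactant end of the path.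
B: What comes out with the low modes treated differently?
A: The low-mode treatment gives a 12.7 kcal/mol barrier at ωB97M-V/def2-TZVP//B3LYP-D3(BJ)/def2-SVP in the gas phase, in free energy (low modes after Grimme, 1 atm), above the minimum at the reactant end of the path.
B: And what is the standard state, for that matter?
A: For a solute, the standard state is the fixed reference concentration at which its free energy is quoted, the same for every species. With a concentration as the reference, the harmonic form stands at a 13.0 kcal/mol barrier at ωB97M-V/def2-TZVP//B3LYP-D3(BJ)/def2-SVP in the gas phase, in free energy (harmonic, 1 M), above the minimum at the reactant end of the path. The low-mode form stands at a 12.7 kcal/mol barrier at ωB97M-V/def2-TZVP//B3LYP-D3(BJ)/def2-SVP in the gas phase, in free energy (low modes after Grimme, 1 M), above the minimum at the reactant end of the path.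
B: Keep the geometries and change the functional. Which numbers come out?
A: With the saddle point and the minima on both sides kept as optimised at B3LYP-D3(BJ)/def2-SVP, the barrier in electronic energy above the minimum at the reactant end of the path in the gas phase comes to 11.3 kcal/mol at B3LYP-D3(BJ)/def2-SVP, 9.8 kcal/mol at PBE0-D3(BJ)/def2-SVP, 12.7 kcal/mol at ωB97X-D/6-311+G(d,p) and 13.8 kcal/mol at ωB97M-V/def2-TZVP.
B: And each one against the level of the geometries?
A: Set against B3LYP-D3(BJ)/def2-SVP, PBE0-D3(BJ)/def2-SVP//B3LYP-D3(BJ)/def2-SVP lowers the barrier, counted from the minimum at the reactant end of the path, by 1.5 kcal/mol; both barriers are in electronic energy in the gas phase. Set against B3LYP-D3(BJ)/def2-SVP, ωB97X-D/6-311+G(d,p)//B3LYP-D3(BJ)/def2-SVP raises the barrier, counted from the minimum at the reactant end of the path, by 1.4 kcal/mol; both barriers are in electronic energy in the gas phase.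
B: Where does the step lead?
A: The step shows a reaction energy of -17.5 kcal/mol at B3LYP-D3(BJ)/def2-SVP in the gas phase, in electronic energy, between the minima at the two ends of the path.
B: It also shows a reaction energy of -23.8 kcal/mol at ωB97M-V/def2-TZVP//B3LYP-D3(BJ)/def2-SVP in the gas phase, in electronic energy, between the minima at the two ends of the path.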